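Notes to self, on a fork with one starting pair. Both paths begin from the same two molecules, `O=[C:8]=[C:1](F)F` and `[CH:3]#[C:9]c1ccco1`, and both end in a four-membered ring with the furan ring untouched. Reading the atoms off once: C8 is the carbonyl carbon, C1 carries the two fluorines, C9 carries the furan ring, through the ring carbon next to the oxygen, and C3 carries the alkyne hydrogen. Two new bonds form on each path. In both products C1-C8 drops to a single bond and stays in the ring, and the triple bond between C9 and C3 ends up double.

The fork is only in which carbon meets which. On the substituted carbon to carbonyl carbon path, `O=[C:8]=[C:1](F)F.c1coc([C:9]#[CH:3])c1>>O=[C:8]1[C:1](F)(F)[CH:3]=[C:9]1c1ccco1`, C8-C9 forms and C1-C3 forms, giving `O=C1C(c2ccco2)=CC1(F)F`, with the furan ring on the carbon next to the carbonyl. On the unsubstituted carbon to carbonyl carbon path, `O=[C:8]=[C:1](F)F.c1coc([C:9]#[CH:3])c1>>O=[C:8]1[C:1](F)(F)[C:9](c2ccco2)=[CH:3]1`, C8-C3 forms and C1-C9 forms, giving `O=[C:8]1[CH:3]=[C:9](c2ccco2)[C:1]1(F)F`, with the furan ring on the carbon next to C1.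

Open questions for each path: how far have the new bonds come at the saddle point, how evenly do they come along, and what barrier does it have?

Take the substituted carbon to carbonyl carbon path up to its saddle point. The optimised structure has C1-C3 at 2.71 Å and C8-C9 at 1.95 Å at the transition state of the substituted carbon to carbonyl carbon path. To put a figure on progress, a note on terms: the bond orders are of Wiberg's kind, in the IAO basis, at B3LYP-D3(BJ)/def2-SVP. On average the two forming bonds stand at 24% of their change in bond order at the transition state of the substituted carbon to carbonyl carbon path.

Now the same point on the other branch, where the calculation has C1-C9 at 2.97 Å and C8-C3 at 2.12 Å at the transition state of the unsubstituted carbon to carbonyl carbon path. On average the two forming bonds stand at 15% of their change in bond order.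

Next, the heights of these two saddle points. Unless something else is named, an energy here is an electronic energy at ωB97M-V/def2-TZVP on geometries from B3LYP-D3(BJ)/def2-SVP in the gas phase and a barrier is counted from the separated molecules. Setting the two paths side by side, from the substituted carbon to carbonyl carbon path to the unsubstituted carbon to carbonyl carbon path the barrier in electronic energy above the separated molecules at ωB97M-V/def2-TZVP//B3LYP-D3(BJ)/def2-SVP in the gas phase goes down by 4.7 kcal/mol, from 10.5 kcal/mol to 5.8 kcal/mol. In the calculation, the unsubstituted carbon to carbonyl carbon path is favoured over the substituted carbon to carbonyl carbon path, of the paths computed.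

What sets the two transition states apart? One question at a time. Where do they sit along their paths? The transition state is early in both paths. How much bond-making has happened at each? The mean share of their change in bond order that the two forming bonds have made at the transition state of the substituted carbon to carbonyl carbon path, 24%, is larger than that at the transition state of the unsubstituted carbon to carbonyl carbon path, 15%. How evenly do the two new bonds come along? Here the synchronicity at the transition state of the unsubstituted carbon to carbonyl carbon path, 0.27, is smaller than that at the transition state of the substituted carbon to carbonyl carbon path, 0.51. Which new bond has come further on each path? At the transition state of the substituted carbon to carbonyl carbon path, C1-C3 is less advanced than C8-C9, and C8-C3 is further along than C1-C9 at the transition state of the unsubstituted carbon to carbonyl carbon path.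

Then the two ring products, each against the starting pair. The substituted carbon to carbonyl carbon path has a reaction energy on the substituted carbon to carbonyl carbon path of -76.2 kcal/mol in electronic energy between the separate, relaxed molecules of the two sides at ωB97M-V/def2-TZVP//B3LYP-D3(BJ)/def2-SVP in the gas phase. The unsubstituted carbon to carbonyl carbon path comes to a reaction energy on the unsubstituted carbon to carbonyl carbon path of -77.2 kcal/mol in electronic energy between the separate, relaxed molecules of the two sides at ωB97M-V/def2-TZVP//B3LYP-D3(BJ)/def2-SVP in the gas phase.

For these notes, one further pair of barriers to keep beside the gap above: the barrier in electronic energy above the separated molecules at B3LYP-D3(BJ)/def2-SVP in the gas phase on the substituted carbon to carbonyl carbon path, 6.1 kcal/mol, is higher than that on the unsubstituted carbon to carbonyl carbon path, 0.1 kcal/mol.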